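Two bonds have to be made in `C[C:3]#[N+:2][CH2-:9].C[N:7](C)/[CH:6]=[CH:5]/C=O>>C[C:3]1=[N:2][CH2:9][C@@H:5](C=O)[C@@H:6]1[N:7](C)C`: C3-C6 and C9-C5. As drawn, from left to right, this step is a 1,3-dipolar cycloaddition of a nitrile ylide to an alkene. No bond breaks outright. The nitrile ylide `[CH2-:9][N+:2]#[C:3]C` has a formal positive charge on N2 and a formal negative charge on C9, which bears two hydrogens. Its carbon-nitrogen triple bond ends at C3, which bears a methyl group. The partner `C[N:7](C)/[CH:6]=[CH:5]/C=O` is an aldehyde with a double bond between C6 and C5. C6 carries one hydrogen and the dimethylamino group, attached through N7; C5 carries one hydrogen and the formyl group. The product is `C[C:3]1=[N:2][CH2:9][C@@H:5](C=O)[C@@H:6]1[N:7](C)C`, a ring of five atoms: C3, N2, C9, C5 and C6. C6-C5 drops to a single bond. The carbon-nitrogen link at C3 is a double bond in the ring, and the product carries no formal charges. As drawn, C5 and C6 are both stereocentres. A barrier is counted from the separated molecules; no structure was relaxed in a solvent model: each such model acts on the gas-phase geometries as they are; one level serves throughout, B3LYP-D3(BJ)/def2-SVP, and the energies are electronic. In the gas phase this step's barrier is 3.6 kcal/mol; in a conductor-like polarizable continuum model of toluene it is 4.5 kcal/mol; the shift with the change of medium is +0.9 kcal/mol. With 166 steps of this class counted, the median of the shifts is +1.0 kcal/mol, and +0.5 kcal/mol to +1.5 kcal/mol is the span of eight in ten; this step belongs to those counted and lies within that span. As for a further step of this class, add 1.0 kcal/mol to the value in the gas phase, and the result estimates that step's barrier in the conductor-like model of toluene; the margin that goes with the estimate is 0.5 kcal/mol (so far does the span reach from its median); the margin tells how well the one medium's barrier can stand in for the other's, nothing on the continuum model's accuracy. Taking this step as the case, 3.6 kcal/mol plus 1.0 kcal/mol is 4.6 kcal/mol; the barrier computed in the conductor-like model of toluene is 4.5 kcal/mol, a distance of 0.1 kcal/mol, inside the margin; with nothing added the gap would be 0.9 kcal/mol.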